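The bonds of this step change within a ring of five reacting atoms at the transition state of the reaction `CC(C)(C)/[N:7]=[N+:4](/C)[O-:8].FC(F)(F)[C:5]#[CH:3]>>CC(C)(C)[N:7]1[N:4](C)[O:8][CH:3]=[C:5]1C(F)(F)F`. Those five atoms are N7, N4 and O8 of the azoxy unit and C3 and C5 of the alkyne. The azoxy compound `C/[N+:4]([O-:8])=[N:7]/C(C)(C)C` carries a tert-butyl group on N7 and a methyl group on N4, and a double bond joins N7 and N4. O8 is the terminal oxygen on N4, drawn with a formal negative charge beside the formal positive charge of N4. The alkyne `[CH:3]#[C:5]C(F)(F)F` is terminal: C3 bears the hydrogen, C5 bears the trifluoromethyl group, and a triple bond joins the two carbons. Read across the arrow, the drawn structures state what has to happen. N7-C5 forms, and O8-C3 forms. The carbon with the trifluoromethyl group thus ends up on the nitrogen with the tert-butyl group, and the carbon with the hydrogen ends up on oxygen. N7-N4 drops to a single bond, and the triple bond C5-C3 becomes a double bond. N4-O8 is drawn as a single bond on both sides of the arrow. The product `C[N:4]1[O:8][CH:3]=[C:5](C(F)(F)F)[N:7]1C(C)(C)C` is drawn with no formal charges, and its ring runs from N7 through N4, O8, C3 and C5 back to N7. How high is the barrier of this step?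

No structure was relaxed in a solvent: each number there rests on single points at the gas-phase geometries and is set against the gas phase; energies are electronic, at B3LYP-D3(BJ)/def2-SVP, the barrier counted from the complex of the two partners; 0.5 kcal/mol or less counts as about the same. For this step the calculation gives a barrier of 26.3 kcal/mol in the gas phase. The tert-butyl group stays on N7 and the methyl group stays on N4 in every structure of the step. The conductor-like model raises the barrier by 0.9 kcal/mol in acetonitrile and raises it by 0.5 kcal/mol in toluene: the second counts as about the same as in the gas phase. SMD raises the barrier by 0.5 kcal/mol in acetonitrile and raises it by 0.2 kcal/mol in toluene: both count as about the same as in the gas phase. The trifluoromethyl group likewise stays on C5 throughout. For each solvent the two continuum models, the conductor-like one and SMD, give barriers within 0.5 kcal/mol of each other. Charges are IAO charges. The labelled atoms are N7, N4 and O8 of the azoxy unit and C3 and C5 of the alkyne, and at them N7-C5 and O8-C3 form, N7-N4 drops to a single bond, and the triple bond C5-C3 becomes a double bond. At the transition state the labelled atoms bear 0.30 e less charge, signs aside, than at the reactant end of the path. In every 100 steps computed alike whose labelled atoms bear over 0.10 e less charge, signs aside, at the transition state, acetonitrile in the conductor-like model lowers the barrier in 31, raises it in 33 and leaves it about the same in 36: this step belongs to the 33 with the higher barrier; in SMD acetonitrile leaves this step's barrier about the same.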